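I start with the bonds. Here is the step as drawn: `N#C[C:5]1(C#N)[CH2:1][N:7]1c1ccc(-c2ccccn2)cc1>>N#C[C-:5](C#N)[N+:7](c1ccc(-c2ccccn2)cc1)=[CH2:1]`. C5-C1 has to break. N7-C1 rises to a double bond. The ring on the left holds three atoms: C5, C1 and N7. C5 carries two cyano groups, C1 is a methylene end, and N7 carries the aryl ring with its pyridine substituent. On the right the ring is open, N7 bears a formal plus charge and C5 a formal minus charge. As drawn, from left to right, this step is a ring opening of an aziridine to an azomethine ylide.

Now I list what is open. How high is the saddle point between these two structures? Which number do I quote as the barrier? What happens to that number when I change the kind of energy? From where do I start the count? Where does the step end?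

I fix the convention now: unless something else is named, an energy here is an electronic energy at ωB97M-V/def2-TZVP on geometries from B3LYP-D3(BJ)/def2-SVP in the gas phase, and a barrier is counted from the reactant at its lowest located minimum. The calculation gives a barrier of 32.3 kcal/mol in electronic energy above the reactant at its lowest located minimum at ωB97M-V/def2-TZVP//B3LYP-D3(BJ)/def2-SVP in the gas phase. I take this bare number as my anchor and go through the kinds of energy one at a time.

Zero-point energy is the next term. With it, I write down a barrier of 30.9 kcal/mol in electronic energy with zero-point energy above the reactant at its lowest located minimum at ωB97M-V/def2-TZVP//B3LYP-D3(BJ)/def2-SVP in the gas phase.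

I move one term on. The enthalpy of activation is the difference in enthalpy between the saddle point and the reactant: electronic energy plus the zero-point, thermal and pressure-volume terms. For this step I note a barrier of 30.9 kcal/mol in enthalpy above the reactant at its lowest located minimum at ωB97M-V/def2-TZVP//B3LYP-D3(BJ)/def2-SVP in the gas phase.

My next stop is a barrier of 30.7 kcal/mol in free energy (harmonic, 1 atm) above the reactant at its lowest located minimum at ωB97M-V/def2-TZVP//B3LYP-D3(BJ)/def2-SVP in the gas phase.

Now the treatment of the low modes. Here I record a barrier of 30.8 kcal/mol in free energy (low modes after Grimme, 1 atm) above the reactant at its lowest located minimum at ωB97M-V/def2-TZVP//B3LYP-D3(BJ)/def2-SVP in the gas phase.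

The standard state is the last item on this list. I take each treatment in turn. One entry is a barrier of 30.7 kcal/mol in free energy (harmonic, 1 M) above the reactant at its lowest located minimum at ωB97M-V/def2-TZVP//B3LYP-D3(BJ)/def2-SVP in the gas phase. The other is a barrier of 30.8 kcal/mol in free energy (low modes after Grimme, 1 M) above the reactant at its lowest located minimum at ωB97M-V/def2-TZVP//B3LYP-D3(BJ)/def2-SVP in the gas phase.

Now the zero of the count. The left side holds one molecule, so there are no partners to separate and no complex between them. The minimum at the reactant end of the path is a starting point of its own. That start gives a barrier of 32.3 kcal/mol in electronic energy above the minimum at the reactant end of the path at ωB97M-V/def2-TZVP//B3LYP-D3(BJ)/def2-SVP in the gas phase.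

I turn to the product end.

The step has a reaction energy of 6.4 kcal/mol in electronic energy between the minima at the two ends of the path at ωB97M-V/def2-TZVP//B3LYP-D3(BJ)/def2-SVP in the gas phase.

It also has a reaction energy of -1.5 kcal/mol in electronic energy between the minima at the two ends of the path at B3LYP-D3(BJ)/def2-SVP in the gas phase.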